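`COC[CH2:3][OH:9].Fc1cccc([N:4]=[CH2:6])c1`

Bonds to make, H3-C6 and H9-N4; bonds to break, H3-C3 and O9-H9; all of them in `COC[CH2:3][OH:9].Fc1cccc([N:4]=[CH2:6])c1>>COC[CH:3]=[O:9].Fc1cccc([NH:4][CH3:6])c1`. As drawn, from left to right, this step is an uncatalysed transfer of two hydrogens from an alcohol to an imine.

On the left stands the alcohol `COC[CH2:3][OH:9]`. Its reacting carbon, C3, carries O9, H3, one further hydrogen and a methylene group, and that methylene group bears a methoxy group. O9 is bonded to C3 and H9. Next to it stands the imine `[CH2:6]=[N:4]c1cccc(F)c1`. N4 is double-bonded to C6, a methylene end with H3 absent from it on this side, and the other bond of N4 goes to a benzene ring with a fluorine meta to the nitrogen. N4 carries no hydrogen here.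

On the right stands the aldehyde `COC[CH:3]=[O:9]`. H3 passes from C3 to C6, and H9 passes from O9 to N4, each from the alcohol to the imine. C3-O9 rises to a double bond, and C3 is left with its one further hydrogen. The other product is the amine `[CH3:6][NH:4]c1cccc(F)c1`. With H3 on it, C6 is a methyl group on N4. C6-N4 drops to a single bond, and N4 ends up bonded to C6, the former H9 and the fluorinated ring.

Both levels are run on one set of geometries, from B3LYP-D3(BJ)/def2-SVP; reaction energies are differences between the separate, relaxed molecules of the two sides; the energies are electronic, in the gas phase. From B3LYP-D3(BJ)/def2-SVP to ωB97M-V/def2-TZVP this step's reaction energy goes from -10.5 kcal/mol to -7.8 kcal/mol; that is a shift of +2.7 kcal/mol. Among the 188 steps counted for this class, the shift has a median of +1.7 kcal/mol, eight of ten from +0.2 kcal/mol to +2.8 kcal/mol; this step is not among those counted; it lies inside that span. As to a further step of the class, the reaction energy at ωB97M-V/def2-TZVP is estimated as the one at B3LYP-D3(BJ)/def2-SVP plus 1.7 kcal/mol, give or take 1.5 kcal/mol, as far as that span reaches from the median; it is the shift's spread that the margin measures: how near either level comes to the true value is another matter; in this class the margin exceeds half of the median shift (1.5 kcal/mol against 1.7 kcal/mol): eight of ten counted steps shift the same way, by anything from +0.2 kcal/mol to +2.8 kcal/mol, so the rule gives the direction rather than the size. For this step the rule yields -10.5 kcal/mol plus 1.7 kcal/mol, that is -8.8 kcal/mol; the value computed at ωB97M-V/def2-TZVP is -7.8 kcal/mol, a gap of 1.0 kcal/mol, inside the margin; taken over unchanged, the value at B3LYP-D3(BJ)/def2-SVP would lie 2.7 kcal/mol from the one at ωB97M-V/def2-TZVP.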